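`FC(F)(F)[C:5]([CH:2]=[CH2:6])=[CH2:4].N#CCOC(=O)[CH:7]=[CH2:9]>>N#CCOC(=O)[C@H:7]1[CH2:4][C:5](C(F)(F)F)=[CH:2][CH2:6][CH2:9]1`

`C[C:5]([CH:2]=[CH2:6])=[CH2:4].N#CCOC(=O)[CH:7]=[CH2:9]>>C[C:5]1=[CH:2][CH2:6][CH2:9][C@@H:7](C(=O)OCC#N)[CH2:4]1`

The pair shown is made of two reactions of a single class: from left to right as drawn, a Diels-Alder reaction each time.

The partner is the same in both reactions: the cyanomethyl ester of acrylic acid, with its double bond C9-C7 and the ester group on C7. The bond changes are the same as well, so I note them once. The left-hand side of the trifluoromethyl member holds this ester and the diene `[CH2:6]=[CH:2][C:5](=[CH2:4])C(F)(F)F`. The left-hand side of the methyl member holds this ester and the diene `[CH2:6]=[CH:2][C:5](=[CH2:4])C`. In each of these two dienes, the double bonds C5-C4 and C6-C2 are joined by the single bond C2-C5.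

The right-hand side of each reaction is one molecule, a cyclohexene whose six-membered ring runs C7, C4, C5, C2, C6, C9 and back to C7. Two bonds form: C6-C9 and C4-C7. Three double bonds are gone: C5-C4, C6-C2 and C9-C7 each drops to a single bond. C2-C5 rises to a double bond.

The one changed group is the substituent on C5: trifluoromethyl in the trifluoromethyl member, methyl in the methyl member. On the left-hand side, it sits directly on an atom whose bonds change, C5, between C4 and C2. On the right-hand side, it is on that same atom, now a ring atom at one end of the double bond C2-C5 and next to C4, which carries the new bond C4-C7.

Lower means further towards the negative; at 1.0 kcal/mol or less apart, two reaction energies are too close to call; structures are not part of the comparison: reactants and products are those of B3LYP-D3(BJ)/def2-SVP, and so are the harmonic frequencies; the four reaction energies are computed at B3LYP-D3(BJ)/def2-SVP for the gas phase; right-hand side less left-hand side, taken between the separate, relaxed molecules of the two sides: that is either member's reaction energy; the conditions behind a free energy are an ideal gas at 1 atm for each molecule, and 298.15 K; a product that is one molecule has less free motion than the two reactants had, and only the free energy counts that loss of entropy.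

The trifluoromethyl member's reaction energy in electronic energy amounts to -50.6 kcal/mol, the methyl member's to -47.2 kcal/mol; the trifluoromethyl member's reaction energy is the lower of the two, by 3.4 kcal/mol.

In free energy the trifluoromethyl member shows a reaction energy of -31.8 kcal/mol, the methyl member one of -29.1 kcal/mol, so that the trifluoromethyl member lies 2.7 kcal/mol lower.

On paper, the methyl member's reaction forwards and the trifluoromethyl member's backwards add up to an exchange, whose energy is the methyl member's reaction energy less the trifluoromethyl member's.

From electronic energy to free energy, +18.8 kcal/mol is the shift of the trifluoromethyl member's reaction energy and +18.1 kcal/mol that of the methyl member's; with its sign, the difference is +3.4 kcal/mol before and +2.7 kcal/mol after the change, 0.7 kcal/mol apart.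

For 3,577 pairs from 3,821 reactions of the class, by size, reaction energies shift by 18.9 kcal/mol in the median and differences change by 0.4 kcal/mol; eight in ten differences change by no more than 0.8 kcal/mol; of 2,301 pairs with a lower member in electronic energy, that member is still the lower in free energy in 2,071, the other one in none, and the call is too close in 230; this pair is part of that count.

For a pair of the class that was not counted, the difference in free energy can be put equal to the one in electronic energy, a rule that is off by 0.8 kcal/mol or less eight times out of ten; in 2,071 of the 2,301 ranked pairs the lower member stays the same; single reaction energies are shifted at least twice as much, 18.9 kcal/mol against 0.4 kcal/mol in the median; agreement between the two settings is counted; the accuracy of the harmonic treatment is a separate matter.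

Carried over unchanged, this pair's difference would be off by 0.7 kcal/mol, within the 0.8 kcal/mol allowed; the trifluoromethyl member stays the lower member, in electronic energy and in free energy.

How often such an estimate holds was counted on some computed cases of the class; for further cases it may hold less often.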